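The reactant `C[C:3](=O)[N:2](C)O[CH:5]=[O:6]` has a nitrogen, N2, that carries three things: a methyl group, an acetyl group bound through its carbonyl carbon C3, and an oxygen that leads on to a formyl group. In that formyl group the carbon C5 bears one hydrogen and the doubly bonded oxygen O6. The product `C[C:3](=O)[O:6][C@@H:5]1O[N:2]1C` holds a ring of three atoms made of N2, C5 and the bridging oxygen, and the acetyl group now sits on O6.

Which bonds must change to get there? N2-C5 forms and closes the small ring. C3-O6 forms and makes the new ester link. N2-C3 breaks and takes the acetyl group off nitrogen. C5-O6 drops to a single bond. The four reacting atoms N2, C3, O6 and C5 make up a ring of four in the transition state.

What would one expect from the drawing alone? The forecaster reasoned that O6 would open the reaction by adding to C3. It thought that N2-C3 would lengthen only once C3 had taken on a tetrahedral arrangement, and that N2-C5 would close as nitrogen was released. The path was therefore expected to run as an addition stage and then a stage of cleavage and ring closure, both through one saddle point. The forecaster argued that the product should lie above the reactant, so the transition state should be late. The forecaster judged that a weak nucleophile attacking an amide carbonyl without outside help would make the step costly.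

Before the path is walked, two conventions are needed. For bonding, the charges are IAO charges and the bond orders are of Wiberg's kind, in the IAO basis. For the energies, energies are given in electronic energy at B3LYP-D3(BJ)/def2-SVP in the gas phase, unless something else is named, and a barrier is counted from the minimum at the reactant end of the path.

Where do the three bonds stand in the middle of the stretch? The thing to look at is the nitrogen, which is tied to both C5 and C3 there. The calculation finds that at 50% of the stretch of the path in which the bonds change the electronic energy at B3LYP-D3(BJ)/def2-SVP in the gas phase is 57.0 kcal/mol above the minimum at the reactant end of the path, with N2-C5 at 1.47 Å (bond order 0.79), C3-O6 at 2.07 Å (0.20), N2-C3 at 1.71 Å (0.62).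

Where is the top of the path? According to the calculation, the transition state lies at 60% of the stretch of the path in which the bonds change. The climb comes out as a 59.3 kcal/mol barrier in electronic energy above the minimum at the reactant end of the path at B3LYP-D3(BJ)/def2-SVP in the gas phase. On the same geometries the calculation gives a 56.6 kcal/mol barrier in electronic energy above the minimum at the reactant end of the path at ωB97M-V/def2-TZVP//B3LYP-D3(BJ)/def2-SVP in the gas phase. On the height, the blind forecast of 40.0 kcal/mol for the barrier in electronic energy above the minimum at the reactant end of the path at B3LYP-D3(BJ)/def2-SVP in the gas phase came out 19.3 kcal/mol too low. On the position of the saddle point, the blind forecast that the transition state would be late holds: judged by how far the bond changes have come, the transition state is late.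

Which bond moves when? The calculation finds that along the path N2-C5 changes before C3-O6, and along the path N2-C3 lags behind N2-C5. The forecast that O6 would open the reaction, with N2-C5 closing as nitrogen was released, therefore does not hold. On the sequence of the other pair, the blind forecast that C3-O6 would change before N2-C3 along the path has the numbers leaning against it: the bond orders in the middle of the stretch put N2-C3 ahead, though it does not lead by enough on every measure for a firm call. On the shape of the path, the forecast that the path would run in two stages does not hold: along the path the bonds change in one stage.

What is left to look at is the far end, where the acetyl carbon has changed partners and the small ring is closed. The calculation finds that at 100% of the stretch of the path in which the bonds change the electronic energy at B3LYP-D3(BJ)/def2-SVP in the gas phase is 41.5 kcal/mol above the minimum at the reactant end of the path, with N2-C5 at 1.40 Å (bond order 0.98), C3-O6 at 1.44 Å (0.85), N2-C3 at 2.31 Å (0.06).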